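`[H]/N=C/[CH:9]([C-:7]=[NH2+:4])[CH:2]=C`

Two bonds carry this rearrangement: C7-C2 forms and C9-C2 breaks. In the reactant `[H]/N=C/[CH:9]([C-:7]=[NH2+:4])[CH:2]=C` the carbon C9 bears three carbon substituents: an imine carbon, the vinyl group that begins at C2, and the carbon C7, which is drawn with a negative formal charge and a double bond to the positively charged nitrogen N4. The vinyl group leaves C9 and arrives at the neighbouring C7, so the step is a shift of a carbon group between adjacent atoms. In the product `[H]/N=C/[CH:9]=[C:7](/[CH:2]=C)[NH2:4]` the formal charges are gone. C7-N4 drops to a single bond, leaving an amino group on C7, and C7-C9 rises to a double bond, which now lies between the imine unit and the vinyl group. At the saddle point the atoms C2, C7 and C9 make up a three-membered ring, while the changing bond C7-N4 lies outside that ring.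

The saddle point and the minima on both sides of it were optimised at B3LYP-D3(BJ)/def2-SVP; each of the other levels is a single point on those structures. How high is the barrier for moving the vinyl group, and how does the number differ once another level evaluates the same structures? A convention comes before any answer: what follows is electronic energy at B3LYP-D3(BJ)/def2-SVP in the gas phase wherever nothing else is named, with each barrier counted from the minimum at the reactant end of the path.

The shifts are taken in turn, beginning with the level that keeps the basis set of the optimisation. Here, set against B3LYP-D3(BJ)/def2-SVP, B3LYP/def2-SVP//B3LYP-D3(BJ)/def2-SVP moves the barrier, counted from the minimum at the reactant end of the path, by 0.4 kcal/mol, which counts as about the same, both in electronic energy in the gas phase. Next in the series, set against B3LYP-D3(BJ)/def2-SVP, M06-2X/def2-TZVP//B3LYP-D3(BJ)/def2-SVP moves the barrier, counted from the minimum at the reactant end of the path, by 0.8 kcal/mol, which counts as about the same, both in electronic energy in the gas phase. For the remaining level, set against B3LYP-D3(BJ)/def2-SVP, ωB97M-V/def2-TZVP//B3LYP-D3(BJ)/def2-SVP raises the barrier, counted from the minimum at the reactant end of the path, by 4.5 kcal/mol, both in electronic energy in the gas phase.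

The barriers themselves come in the same order of levels: keeping the structures of the saddle point and of the minima on both sides as B3LYP-D3(BJ)/def2-SVP gave them, the barrier in electronic energy above the minimum at the reactant end of the path in the gas phase is 27.9 kcal/mol at B3LYP-D3(BJ)/def2-SVP, 27.5 kcal/mol at B3LYP/def2-SVP, 28.7 kcal/mol at M06-2X/def2-TZVP and 32.4 kcal/mol at ωB97M-V/def2-TZVP.

What is the energy balance between the two minima? The geometry's own level yields a -44.3 kcal/mol reaction energy in electronic energy between the minima at the two ends of the path at B3LYP-D3(BJ)/def2-SVP in the gas phase. The single points on the same structures give a -44.9 kcal/mol reaction energy in electronic energy between the minima at the two ends of the path at B3LYP/def2-SVP//B3LYP-D3(BJ)/def2-SVP in the gas phase. Then comes a -42.5 kcal/mol reaction energy in electronic energy between the minima at the two ends of the path at M06-2X/def2-TZVP//B3LYP-D3(BJ)/def2-SVP in the gas phase. The series closes with a -39.6 kcal/mol reaction energy in electronic energy between the minima at the two ends of the path at ωB97M-V/def2-TZVP//B3LYP-D3(BJ)/def2-SVP in the gas phase.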